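Class, find the bonds that have to be made and broken in this step as drawn: `OC[C@H]1O[C@@H](n2cnc3/c(=N\OC[CH:6]=[CH2:4])[nH]cnc32)[C@H](O)[C@@H]1O.Fc1ccc([C:1]#[N+:9][O-:8])cc1>>OC[C@H]1O[C@@H](n2cnc3/c(=N\OC[C@H:6]4[CH2:4][C:1](c5ccc(F)cc5)=[N:9][O:8]4)[nH]cnc32)[C@H](O)[C@@H]1O`. C4-C1 has to form, and C6-O8 has to form. Does anything break? Nothing is cut outright in the drawing. C4-C6 turns into a single bond. C1-N9 is a triple bond on the left and a double bond on the right. N9-O8 is drawn single on both sides, with a formal positive charge on N9 and a formal negative charge on O8 on the left. As drawn, the step is a cycloaddition of a nitrile oxide to a terminal alkene.

Now, what sits on the reacting atoms? C4 is a bare methylene end with two hydrogens. C6 carries one hydrogen and a methylene group, and that group ties it through an oxygen to the nitrogen on the large ring system. C1 carries the fluorophenyl ring. Which atom meets which? The labels tell you: the methylene end C4 meets C1, and C6 meets O8. Look at the right-hand side and you find a new five-membered ring.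

So you have some open questions. How far apart are the reacting atoms at the saddle point? How much bonding is there at those distances? Which partner gives up charge? Energies and structures come from OrbMol v2 (a neural network potential). The potential imitates ωB97M-V with def2-TZVPD. A small network taught on similar steps at the potential's target DFT level corrected both geometries and energies.

Take the distances. The transition state shows 2.20 Å for C4-C1 and 2.34 Å for C6-O8. Set beside those C4-C1 at 1.50 Å at the product end of the path and C6-O8 at 1.45 Å at the path's end.

What about the bonding? Here the charges and the Wiberg bond orders stem from GFN2-xTB. The saddle point has C4-C1 with a bond order of 0.25 in the transition structure and C6-O8 with a bond order of 0.16. And the bonds inside the partners? There you find C4-C6 with a bond order of 1.72, C1-N9 with a bond order of 2.05 and N9-O8 with a bond order of 1.40.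

Which partner gives up charge? The substrate has given up electron density at the transition state, and the fluorophenyl nitrile oxide has taken up electron density at the transition state.

Now the energies: the scale is gas-phase electronic energy, from the separated molecules. How large is the barrier? The computation gives a barrier that comes to 3.7 kcal/mol. And where does the step finish? Its computed balance is an energy change of -61.3 kcal/mol, between the separate, relaxed molecules of the two sides. One initial conformer lies behind the barrier.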